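Two bonds change in this step, `c1c(C#Cc2ccccc2)cc2ncn(c2[n:5]1)C.C[CH2:4][Br:9]>>c12ncn(C)c1[n+:5](cc(c2)C#Cc1ccccc1)[CH2:4]C.[Br-:9]`. N5-C4 forms, and C4-Br9 breaks.

The substrate is built from a five-membered ring and a six-membered ring, and the six-membered ring carries a phenylethynyl group. In the substrate N5 bears no substituent, and C4 is the methylene carbon of the bromoethane, bonded to Br9. In the product N5 bears the ethyl group and a formal positive charge, and Br9 stands alone as bromide.

What happens here is a halide displacement at carbon by a pyridine-type nitrogen.

How high is the saddle point between these two sides, and is that one number or several? A first number needs a convention: gas-phase electronic energy is meant, measured from the isolated molecules, save where noted. OrbMol v2 (a neural network potential) gave both geometries and energies. On this convention this step has a 32.6 kcal/mol barrier in electronic energy above the separated molecules. One initial conformer underlies the barrier.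

What happens when the kind of energy changes? The menu of kinds here runs from bare electronic energy to free energy with a particular treatment of soft vibrations. In the treatment of low modes after Grimme, the entropy of each vibration lies between that of a harmonic oscillator and that of a free rotor, the softer the vibration the closer to the rotor, while zero-point energy and enthalpy stay harmonic. In free energy (1 atm, 298 K, low modes after Grimme), the barrier counted from the separated molecules stands 13.2 kcal/mol higher than in electronic energy. The step then has a 45.8 kcal/mol barrier in free energy above the isolated molecules.

From where is the barrier counted? Two partners offer two candidates: the isolated molecules, and the pair that they form. The electronic barrier is 4.7 kcal/mol higher from the complex of the two partners than from the isolated molecules. The second count comes to a 37.3 kcal/mol barrier in electronic energy above the partners' complex. Beside it stands a 39.0 kcal/mol barrier in free energy above the complex of the two partners. The potential mimics ωB97M-V/def2-TZVPD.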